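`C/[CH:2]=[CH:4]\[C:5](N)(N)[CH:3]=O`

Let us start with the bonds. C3-C2 forms and C5-C3 breaks. That is the formyl carbon C3 leaving the carbon C5 that bears the two amino groups and arriving at C2, the alkene carbon that bears the methyl group. Between them stands C4. In the starting material `C/[CH:2]=[CH:4]\[C:5](N)(N)[CH:3]=O` C4-C2 is the double bond, and it drops to a single bond; C5-C4 is drawn single, and it rises to a double bond in `C[C@@H:2]([CH:3]=O)[CH:4]=[C:5](N)N`. So the formyl group moves across a three-carbon unit and the double bond moves the other way. At the saddle point the reacting atoms C2, C4, C5 and C3 form a ring of four atoms.

We located the saddle point and the minima on both sides at B3LYP-D3(BJ)/def2-SVP in the gas phase. What do we want to know? How high is the barrier for this shift? What does each of the other levels give for it? And what do they give for the reaction energy?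

One convention as we turn to energies: barriers are counted from the minimum at the reactant end of the path; unless something else is named they are given in electronic energy, in the gas phase, at B3LYP-D3(BJ)/def2-SVP.

Now the barriers: with the saddle point and the minima on both sides kept as optimised at B3LYP-D3(BJ)/def2-SVP, the barrier in electronic energy above the minimum at the reactant end of the path in the gas phase comes to 46.5 kcal/mol at B3LYP-D3(BJ)/def2-SVP, 51.5 kcal/mol at M06-2X/def2-TZVP and 54.0 kcal/mol at ωB97M-V/def2-TZVP.

Next the energy of the step as a whole, level by level. At the geometry's own level we get a reaction energy of -8.6 kcal/mol in electronic energy between the minima at the two ends of the path at B3LYP-D3(BJ)/def2-SVP in the gas phase. Then we have a reaction energy of -7.5 kcal/mol in electronic energy between the minima at the two ends of the path at M06-2X/def2-TZVP//B3LYP-D3(BJ)/def2-SVP in the gas phase. The third entry is a reaction energy of -7.0 kcal/mol in electronic energy between the minima at the two ends of the path at ωB97M-V/def2-TZVP//B3LYP-D3(BJ)/def2-SVP in the gas phase.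

That leaves the shifts in the barrier, in the same order of levels. Set against B3LYP-D3(BJ)/def2-SVP, M06-2X/def2-TZVP//B3LYP-D3(BJ)/def2-SVP raises the barrier, counted from the minimum at the reactant end of the path, by 5.0 kcal/mol, both in electronic energy in the gas phase. Set against B3LYP-D3(BJ)/def2-SVP, ωB97M-V/def2-TZVP//B3LYP-D3(BJ)/def2-SVP raises the barrier, counted from the minimum at the reactant end of the path, by 7.5 kcal/mol, both in electronic energy in the gas phase.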